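How far does the barrier of this step differ from one level of theory to the next?

Let us begin with the drawing and the groups around the reacting atoms: `C/[CH:3]=[CH:5]/[CH-:8][N+:4]#[C:6]c1cccc(Cl)c1>>C[C@@H:3]1[CH:5]=[CH:8][N:4]=[C:6]1c1cccc(Cl)c1`. C3 carries a methyl group and is drawn double-bonded to C5. C5 is joined to C8, which bears the formal negative charge, and C8 is joined to N4, which bears the formal positive charge. N4 is triple-bonded to C6, and C6 carries a phenyl ring with a chlorine in the meta position. The chain therefore has C3 and C6 as its two ends, and C6-C3 is the bond that forms. The product as drawn holds a five-membered ring. In the same step, C5-C3 drops to a single bond, N4-C6 drops to a double bond and C8-C5 rises to a double bond. The step drawn here, read from left to right, is a 1,5-electrocyclisation of a C-vinyl nitrile ylide.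

The saddle point and the minima on both sides were optimised at B3LYP-D3(BJ)/def2-SVP, and every other level is a single point on those geometries. Two questions are open. What does going to each of the other levels do to the barrier? And how high is the barrier at each one?

Unless the sentence names something else, read every energy as electronic energy at B3LYP-D3(BJ)/def2-SVP in the gas phase and every barrier as measured from the reactant at its lowest located minimum.

Take the other levels one at a time. With B3LYP-D3(BJ)/def2-SVP as the reference, B3LYP/6-31G(d)//B3LYP-D3(BJ)/def2-SVP gives a barrier, counted from the reactant at its lowest located minimum, that is 1.3 kcal/mol higher, in electronic energy in the gas phase. Now the second level: with B3LYP-D3(BJ)/def2-SVP as the reference, B3LYP-D3(BJ)/def2-TZVP//B3LYP-D3(BJ)/def2-SVP moves the barrier, counted from the reactant at its lowest located minimum, by no more than 0.5 kcal/mol, in electronic energy in the gas phase: the two values count as about the same. One level remains. With B3LYP-D3(BJ)/def2-SVP as the reference, PBE0-D3(BJ)/def2-TZVP//B3LYP-D3(BJ)/def2-SVP gives a barrier, counted from the reactant at its lowest located minimum, that is 1.5 kcal/mol lower, in electronic energy in the gas phase.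

Now for the barriers themselves, starting from the reference and keeping the same order. The calculation gives a barrier of 12.1 kcal/mol at B3LYP-D3(BJ)/def2-SVP in the gas phase, in electronic energy, above the reactant at its lowest located minimum. Next comes a barrier of 13.4 kcal/mol at B3LYP/6-31G(d)//B3LYP-D3(BJ)/def2-SVP in the gas phase, in electronic energy, above the reactant at its lowest located minimum. The same saddle point then carries a barrier of 11.6 kcal/mol at B3LYP-D3(BJ)/def2-TZVP//B3LYP-D3(BJ)/def2-SVP in the gas phase, in electronic energy, above the reactant at its lowest located minimum. The series closes with a barrier of 10.6 kcal/mol at PBE0-D3(BJ)/def2-TZVP//B3LYP-D3(BJ)/def2-SVP in the gas phase, in electronic energy, above the reactant at its lowest located minimum.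

What about the two ends of the step, the reactant and the product, at these same levels? For the reference, the calculation has a -39.6 kcal/mol reaction energy at B3LYP-D3(BJ)/def2-SVP in the gas phase, in electronic energy, between the reactant and the product, each at its lowest located minimum. Next stands a -38.1 kcal/mol reaction energy at B3LYP/6-31G(d)//B3LYP-D3(BJ)/def2-SVP in the gas phase, in electronic energy, between the reactant and the product, each at its lowest located minimum. The third entry is a -38.3 kcal/mol reaction energy at B3LYP-D3(BJ)/def2-TZVP//B3LYP-D3(BJ)/def2-SVP in the gas phase, in electronic energy, between the reactant and the product, each at its lowest located minimum. Last comes a -45.2 kcal/mol reaction energy at PBE0-D3(BJ)/def2-TZVP//B3LYP-D3(BJ)/def2-SVP in the gas phase, in electronic energy, between the reactant and the product, each at its lowest located minimum.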